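How high is the barrier for `C=C[CH:3]=[O:7].C[CH2:1][C:5](=O)O>>C=C[CH:3]([O:7][C:5](=O)O)[CH2:1]C`, and what does its transition state look like?

The forecaster could see the structures and the list of bonds that change, and it could see no number of the calculation. You can read the same things off the drawing, so let us do that together. Partner A is `C[CH2:1][C:5](=O)O`, which bears C1 and C5, and partner B is `C=C[CH:3]=[O:7]`, which bears C3 and O7. In the product, the ethyl group has moved from C5 to C3, and C5 keeps its carbonyl oxygen and its hydroxyl group. Going through the bonds one at a time, C1-C3 forms, C5-O7 forms, C1-C5 breaks and C3-O7 drops to a single bond. The reacting atoms C1, C3, O7 and C5 make a ring of four atoms at the transition state.

With only that in hand, here is how the reasoning went. The forecaster reasoned that cleaving an unactivated carbon-carbon sigma bond to an acyl carbon without a catalyst would be very hard. It argued that the migrating ethyl group would carry no stabilising substituent. It thought the carboxyl carbon would be a poor leaving center for an alkyl carbanion. It reasoned that the four-center geometry would force poor overlap through strongly bent partial bonds. It expected the vinyl group on C3 and the hydroxyl on C5 to help only modestly. The forecaster concluded that the path would be intrinsically costly and put a figure on its barrier. The forecaster pictured C1 roughly midway between C5 and C3 at the saddle point. It expected both of those partial bonds to be stretched. It reasoned that bond making and breaking would be nearly balanced, so the transition state should sit near the middle of the path.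

Now let us go to the calculation, one question at a time. Energies are given in electronic energy at B3LYP-D3(BJ)/def2-SVP in the gas phase, unless something else is named, and a barrier is counted from the complex of the two partners. On the overall course of the step, the path has a single stage. The climb itself comes out as an 87.0 kcal/mol barrier in electronic energy above the complex of the two partners at B3LYP-D3(BJ)/def2-SVP in the gas phase. The blind forecast of 62.0 kcal/mol for the barrier in electronic energy above the complex of the two partners at B3LYP-D3(BJ)/def2-SVP in the gas phase lies 25.0 kcal/mol under the calculated value. The two ends of the path are separated by a -7.7 kcal/mol reaction energy in electronic energy between the minima at the two ends of the path at B3LYP-D3(BJ)/def2-SVP in the gas phase.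

Where does the energy of that climb go? Pull the transition state apart into its two partners and look at each one alone. Partner A asks for 61.6 kcal/mol of electronic energy to distort partner A into its transition-state shape at B3LYP-D3(BJ)/def2-SVP in the gas phase. Partner B asks for 9.7 kcal/mol of electronic energy to distort partner B into its transition-state shape at B3LYP-D3(BJ)/def2-SVP in the gas phase. The two distorted partners then meet with an electronic interaction energy of 10.2 kcal/mol between the two distorted partners at the transition state at B3LYP-D3(BJ)/def2-SVP in the gas phase.

Next, take the bonds of the ring in turn. For the new bond at C3, the product end shows C1-C3 at 1.53 Å at the product end of the path, and the saddle point shows C1-C3 at 2.28 Å at the transition state. The forecast of 2.15 Å for C1-C3 is 0.13 Å shorter than the calculated value and counts as a hit. For the departing bond, the reactant end shows C1-C5 at 1.51 Å at the reactant end of the path, and the saddle point shows C1-C5 at 1.96 Å at the transition state. The forecast of 2.10 Å for C1-C5 is 0.14 Å longer than the calculated value and counts as a hit. Even so, C1 sits nearer to C5 than to C3, whereas the forecaster had pictured it roughly midway. The remaining ring contact has C5-O7 at 1.55 Å, and the path ends with C5-O7 at 1.33 Å at the product end of the path.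

Now look at the frontier orbitals of the two partners. Partner A offers the HOMO of partner A at -7.6 eV, and partner B offers the LUMO of partner B at -2.0 eV. The gap from the HOMO of partner A to the LUMO of partner B, 5.7 eV, is smaller than the gap from the HOMO of partner B to the LUMO of partner A, 7.4 eV.

A note on terms will help before we talk about electrons: the charges are IAO charges and the bond orders are of Wiberg's kind, in the IAO basis. Charge moves between the partners in this step. Partner A has taken up 0.15 e of charge at the transition state, and partner B has given up 0.15 e of charge at the transition state. On the migrating carbon, the path starts with C1 with a charge of -0.27 e at the reactant end of the path and reaches C1 with a charge of -0.37 e at the transition state.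

Bond orders tell us how far each change has come. The saddle point has C1-C3 with a bond order of 0.27, C1-C5 with a bond order of 0.48 and C5-O7 with a bond order of 0.65. The old carbonyl link shows C3-O7 with a bond order of 1.24. C1-C3 has covered 27% of the way to its product bond order, and C5-O7 has covered 59% of the way to its product bond order. C5-O7 is further along than C1-C3 at the transition state. For the departing bond, C1-C5 has covered 51% of the way to its product bond order at the transition state. The three forming and breaking bonds have made 46% of their change in bond order on average, with a synchronicity of 0.80 at the transition state.

That brings us to the place of the transition state on the path: the blind forecast that the transition state would be central holds: the saddle point is central.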